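In `C[O:1][CH:2](C)/[C:7](C)=[C:8](/C)N>>C[O:1][C:8](C)(N)/[C:7](C)=[CH:2]/C`, a methoxy group sits on C2 through O1, and C2 also bears a methyl group and one hydrogen; its neighbour C7 bears a methyl group and is doubly bonded to C8, which carries a methyl group and an amino group. The bonds that change in this step: a carbon-oxygen bond forms, a carbon-oxygen bond breaks, a carbon-carbon single bond becomes a double bond and a carbon-carbon double bond becomes a single bond; the members of its class, steps that start from one molecule, drawn from two public data sets and recomputed here, share this pattern. The class takes in which changing bonds share an atom and leaves out all else in a structure; in size the members go up to 10 non-hydrogen atoms. The reactant is an open-chain molecule with no ring, and C7-C8 is its one carbon-carbon double bond. As drawn, C2 and the methyl group on C8 stand trans across that double bond. C2 is a saturated carbon and C8 an alkene carbon, and both are bonded to C7, which places them at the two ends of a three-carbon unit. O1 is bonded to its own methyl group and to C2. In this step C8-O1 forms, C2-O1 breaks, C7-C8 drops to a single bond, and C2-C7 rises to a double bond. The reacting atoms are O1, C2, C7 and C8, and at the saddle point they form a ring of four atoms. The product is an isomer of the reactant: C8 is now a saturated carbon bearing the methoxy group, the amino group, a methyl group and C7, and C2 is an alkene carbon bearing one hydrogen and a methyl group that stands trans to C8 across the new double bond. B3LYP-D3(BJ)/def2-SVP for energies, geometries and harmonic frequencies alike, an ideal gas at 298.15 K and 1 atm; in this class one molecule passes through the saddle point, and barriers count from the minimum at the reactant end of the path. Zero-point energy, thermal enthalpy and entropy all change on the way up; the first two changes, and minus the temperature times the third, make the electronic barrier a free energy of activation. This step's barrier goes from 51.3 kcal/mol in electronic energy to 45.2 kcal/mol in free energy: by -6.1 kcal/mol. In the 284 steps counted for this class the median correction is -2.2 kcal/mol, four in five from -3.3 kcal/mol to -0.7 kcal/mol; this step's correction lies under that range. On a further step of the class take 2.2 kcal/mol off the electronic barrier and keep a margin of 1.5 kcal/mol: that held in at least four of five counted steps. The rule's answer for this step is 49.1 kcal/mol, the calculated barrier 45.2 kcal/mol; they part by 3.9 kcal/mol: outside the margin.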